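`COc1ccccc1[C:8]1=[C:7](Cl)[CH2:3][O:9][C:1](=O)[CH2:4]1`

An ortho-methoxyphenyl group stands on C8 and a chlorine atom on C7, and these two carbons share the one double bond inside the ring of the reactant, `COc1ccccc1[C:8]1=[C:7](Cl)[CH2:3][O:9][C:1](=O)[CH2:4]1`. The molecule is a cyclic ester with a ring of six atoms, five carbons and one oxygen. Read around the ring, the atoms run C8, C7, C3, O9, C1, C4. C3 and C4 are methylene carbons: C3 lies between C7 and the ring oxygen O9, and C4 lies between C8 and the carbonyl carbon C1. C1 bears O9 and a carbonyl oxygen outside the ring. On the aryl ring, the methoxy group stands on the carbon adjacent to the one bonded to C8.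

The whole step is drawn as `COc1ccccc1[C:8]1=[C:7](Cl)[CH2:3][O:9][C:1](=O)[CH2:4]1>>COc1ccccc1[C:8]([C:7](Cl)=[CH2:3])=[CH2:4].O=[C:1]=[O:9]`. Two bonds break in it, C4-C1 and C3-O9, and the ring opens at these two places. The ring falls into two pieces: a chain of four carbons, C4, C8, C7 and C3, and a unit made of C1 with its two oxygens. In the chain, C4-C8 rises to a double bond and C7-C3 rises to a double bond. C8-C7 drops to a single bond. In the other unit, O9-C1 rises to a double bond.

The chain leaves as the diene `[CH2:3]=[C:7](Cl)[C:8](=[CH2:4])c1ccccc1OC`, and the other unit leaves as carbon dioxide, `O=[C:1]=[O:9]`. C3 and C4 are the two methylene ends of the diene, and each keeps its two hydrogens. The ortho-methoxyphenyl group stays on C8 and the chlorine atom stays on C7, so these groups now stand on the two inner carbons of the diene. The aryl ring and its methoxy group pass into the product unchanged, and the carbonyl oxygen and O9 become the two oxygens of carbon dioxide.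

This reaction's class has a card, which rests on 38 reactions of our own computing; each is, as drawn, a retro-hetero-Diels-Alder loss of carbon dioxide from a 3,6-dihydro-2-pyranone to a diene, and has a path that joins its two ends; all of them start from a 3,6-dihydro-2-pyranone with groups at positions 4 and 5, and have an aryl or hetaryl group as their varied group; this reaction, of which the same holds, is not among them. At ωB97M-V/def2-TZVP//B3LYP-D3(BJ)/def2-SVP in the gas phase, all energies are electronic; a barrier counts from the minimum at the reactant end of the path. The card's median barrier, 44.5 kcal/mol, serves as the estimate for this reaction; eight of ten of the card's barriers lie between 43.0 kcal/mol and 48.5 kcal/mol. With each member left out in turn, the median of the others misses its barrier by 1.7 kcal/mol on the mean and comes within two kcal/mol for 71% of them. This reaction's calculated barrier is 46.9 kcal/mol. This barrier lies inside the span in which eight of ten of the card's barriers lie. At 2.4 kcal/mol too low, the estimate's miss is larger than the card's mean error of 1.7 kcal/mol. At the saddle point, C4-C1: between 1.70 Å and 1.78 Å in eight of ten of the card's reactions, 1.75 Å in their median, which is the estimate, 1.73 Å in the calculation, 0.02 Å apart; C3-O9: between 2.17 Å and 2.25 Å in eight of ten of the card's reactions, 2.22 Å in their median, which is the estimate, 2.25 Å in the calculation, 0.03 Å apart. By how far its bonds have changed, this is a central transition state.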